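How far along its path does the saddle point of this step lie, how does that go with the reaction energy, and does the step go with its class?

The structures as drawn, `CCOC(=O)[C@H](C)[c:1]1[n:5][s:3][c:4](=O)[o:9]1>>CCOC(=O)[C@H](C)[C:1]#[N+:5][S-:3].O=[C:4]=[O:9]`, put a branched side chain on C1: the carbon attached to C1 is a stereocentre that bears one hydrogen, a methyl group and an ethyl ester group. C4 carries a carbonyl oxygen outside the ring and is bonded to S3 and O9. The step drawn here, read from left to right, is a loss of carbon dioxide from a 1,3,4-oxathiazol-2-one to a nitrile sulfide.

The reactant, `CCOC(=O)[C@H](C)[c:1]1[n:5][s:3][c:4](=O)[o:9]1`, is built around one five-membered ring and carries no formal charge. Its ring atoms in order are C1, N5, S3, C4 and O9, with O9 bonded back to C1. Among these atoms, only C1 carries a carbon group. C1 bears the side chain and no hydrogen, while N5, S3 and O9 bear no substituent at all. C4 has no carbon neighbour, and its three neighbours are S3, O9 and the carbonyl oxygen. The ester carbon is attached to the stereocentre, so it stands two bonds from C1.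

Two bonds break, and both are ring bonds: C1-O9 and S3-C4. No bond forms in this step as drawn. Cutting the ring at those two places leaves two molecules, so one reactant gives two products. One product, the nitrile sulfide `CCOC(=O)[C@H](C)[C:1]#[N+:5][S-:3]`, holds C1, N5 and S3 in a chain, with the side chain still on C1 and S3 at the open end. C1-N5 rises to a triple bond there. N5 carries a formal positive charge and S3 a formal negative charge. The other product, carbon dioxide `O=[C:4]=[O:9]`, holds C4 between O9 and the carbonyl oxygen, and C4-O9 rises to a double bond. The link between the nitrogen and the sulfur is present on both sides of the arrow. The side chain keeps its stereocentre as drawn, and none of its bonds is among those that change. Four bonds are thus at stake: the two that break, C1-O9 and S3-C4, and the two that gain order, C1-N5 and C4-O9.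

At B3LYP-D3(BJ)/def2-SVP in the gas phase: electronic energies, counted from the minimum at the reactant end of the path; a bond's progress is the share made of its change in Wiberg bond order between the path's two ends. The step has a barrier of 32.7 kcal/mol and a reaction energy of +9.8 kcal/mol. The saddle point has C1-O9 at 2.06 Å (bond order 0.25) and S3-C4 at 2.18 Å (bond order 0.54). At the saddle point the two breaking bonds have come 62% of their way on the mean; its class, 44 steps computed alike, has a median of 62%, with eight of ten from 61% to 63%: this step lies at that median. Up to a reaction energy of +8.6 kcal/mol, their median, these steps make up the less uphill half, with saddle points at a median of 62%; the other half at 62%: in this class the two halves do not part clearly; this step is of the more uphill half. Three classes computed alike, in the order of their median reaction energies, each with that median and with the median of how far the bonds have come at its saddle points: a 1,3-dipolar cycloaddition of a nitrile sulfide to an alkene, 410 steps: -33.6 kcal/mol, 27%; a six-electron ring closure of a dienylketene to a cyclohexa-2,4-dienone, 94 steps: -28.2 kcal/mol, 28%; this step's class, 44 steps: +8.6 kcal/mol, 62%. Over the steps of this step's class the bond in C1-O9's place is the further along at the saddle point in 100 of every 100, the one in S3-C4's place in 0; in 0 the two are level or no call can be made; in this step C1-O9 is the further along. At the more reliable ωB97M-V/def2-TZVP the median reaction energy for this step's class would be about +18 kcal/mol in place of +8.6 kcal/mol. At ωB97M-V/def2-TZVP the median reaction energy for the 1,3-dipolar cycloaddition of a nitrile sulfide to an alkene would be about -44 kcal/mol in place of -33.6 kcal/mol.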